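The problem as set: the amidine `[H]/N=C(/C)N` and the alkene `N/C=C/O` join to give a single product, `[H]/N=[C:2](/C)[NH2:9].N/[CH:3]=[CH:4]/O>>[H]/N=[C:2](/C)[C@@H:4](O)[CH:3](N)[NH2:9]`. What does the calculation give for the barrier of this step and for its reaction energy? The convention for the answer: unless something else is named, an energy here is an electronic energy at B3LYP-D3/TZVP in the gas phase, and a barrier is counted from the separate reactants, each as the data set optimised it on its own. The energies are the RGD1 data set's own, at B3LYP-D3/TZVP; the set assigned the saddle point to this reaction with a trained classifier and reports no path followed from it at a DFT level; bond orders and charges are ours, at B3LYP-D3(BJ)/def2-SVP on the data set's geometries.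

The solution begins with the drawn structures. In the amidine, C2 carries an imine nitrogen, a methyl group and the amino nitrogen N9. In the alkene, C3 carries an amino group and C4 a hydroxyl group, and the two carbons are drawn with a double bond between them. In the product, C2 is bonded to C4, and N9 sits on C3 beside the amino group that was already there. So C2-C4 forms, N9-C3 forms and C2-N9 breaks, while C4-C3 drops to a single bond. The four reacting atoms C2, N9, C3 and C4 make up a ring of four at the saddle point, and the amino group changes carbon within that ring.

How high is the climb? The forecaster reasoned that C2 should accept a nucleophilic carbon and that the two heteroatom groups on the alkene should push electron density into its double bond. It reasoned that a four-centre shift of this kind would be costly for a neutral closed-shell pair, and that the polarisation should ease the cost without making the step facile. The calculation gives a 44.5 kcal/mol barrier in electronic energy at B3LYP-D3/TZVP in the gas phase (above the separate reactants, each as the data set optimised it on its own). On the height, the blind forecast of 39.0 kcal/mol for the barrier in electronic energy at B3LYP-D3/TZVP in the gas phase (above the separate reactants, each as the data set optimised it on its own) came out 5.5 kcal/mol too low.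

What does the ring look like at the saddle point? The forecaster expected the carbon-carbon bond to be the more developed one, with the handover of nitrogen less developed. It therefore expected the old bond from carbon to nitrogen to be stretched yet still holding, and it expected the new one to be somewhat longer still. The geometry of the calculation shows 1.65 Å for C2-C4 and 1.99 Å for N9-C3 and 1.57 Å for C2-N9 at the transition state. For the new bond to nitrogen, the forecast of 2.08 Å for N9-C3 came out 0.09 Å too long, which counts as a hit. For the old one, the forecast of 1.98 Å for C2-N9 came out 0.41 Å too long.

How far has each bond come? A word on the measure used: bond orders are Wiberg bond orders in the IAO basis and charges are IAO charges, at B3LYP-D3(BJ)/def2-SVP on the data set's geometries. For the carbon-carbon bond, C2-C4 stands at 81% of its change in bond order at the transition state. For the two bonds to nitrogen, N9-C3 stands at 43% of its change in bond order, and C2-N9 stands at 30% of its change in bond order. Setting the two new bonds side by side, at the transition state, C2-C4 is further along than N9-C3. Against the breaking bond, at the transition state, C2-N9 is less advanced than C2-C4. The former double bond shows a C4-C3 bond order of 1.02 at the transition state. Over the set, the three forming and breaking bonds have made 52% of their change in bond order on average, and the transition state is central.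

What is left is the balance between the two sides. One carbon-carbon bond and one carbon-nitrogen bond are new in the product, and one carbon-nitrogen bond and the double-bond character of the alkene are gone. The calculation gives a reaction energy of -16.3 kcal/mol in electronic energy at B3LYP-D3/TZVP in the gas phase (between the molecules of the two sides, each as the data set optimised it on its own). For the way back, it gives a reverse barrier of 60.8 kcal/mol in electronic energy at B3LYP-D3/TZVP in the gas phase (above the product as the data set optimised it on its own).

In short: a barrier of 44.5 kcal/mol in electronic energy at B3LYP-D3/TZVP in the gas phase (above the separate reactants, each as the data set optimised it on its own); a reaction energy of -16.3 kcal/mol in electronic energy at B3LYP-D3/TZVP in the gas phase (between the molecules of the two sides, each as the data set optimised it on its own).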